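`COc1cccc([C:2](=[CH2:4])[CH2:9][O:5][C:7](OC)=[S:6])c1>>COc1cccc([C:2]([CH2:4][S:6][C:7](OC)=[O:5])=[CH2:9])c1`

`CO[C:7]([O:5][CH2:9][C:2](c1ccccc1)=[CH2:4])=[S:6]>>CO[C:7](=[O:5])[S:6][CH2:4][C:2](c1ccccc1)=[CH2:9]`

The pair shown is made of two reactions of a single class: from left to right as drawn, a [3,3] rearrangement of an O-allylic thiono compound to the S-allylic thiolo compound, drawn as one step each time.

The single change between the two structures is a methoxy group on the benzene ring: the 3-methoxyphenyl member has it on a ring carbon where the phenyl member has a hydrogen. On the left-hand side of each reaction, C2 carries the aromatic ring, a double bond to the terminal methylene C4 and a single bond to the methylene C9. C9 is bonded to O5, O5 to C7, and C7 has a double bond to S6. The right-hand side of each reaction has the new bond S6-C4, and O5-C9 is lost. C7-O5 rises to a double bond, and S6-C7 drops to a single bond. C9-C2 rises to a double bond, and C2-C4 drops to a single bond, which leaves C9 as the terminal methylene of the right-hand side. The aromatic ring is bonded to C2, an atom whose bonds change. In the 3-methoxyphenyl member the ring methoxy group stands further off, on both sides of the reaction: two ring carbons lie between C2 and the ring carbon that bears it, so it is neither on an atom whose bonds change nor next to one.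

A reaction energy is, for both members, the difference between the reactant and the product, each at its lowest located minimum, left-hand side subtracted from right-hand side; neither kind of energy has structures of its own: structures and harmonic frequencies are those of B3LYP-D3(BJ)/def2-SVP; two reaction energies within 1.0 kcal/mol of each other are too close to call; otherwise the more negative one is named as the lower; what is compared throughout is the reaction energy at B3LYP-D3(BJ)/def2-SVP in the gas phase; free energy is meant at 298.15 K, with each molecule as an ideal gas at 1 atm.

The 3-methoxyphenyl member's reaction energy in electronic energy amounts to -16.5 kcal/mol, the phenyl member's to -15.3 kcal/mol, so that the 3-methoxyphenyl member lies 1.2 kcal/mol lower.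

For the reaction energy in free energy the calculation returns -16.3 kcal/mol for the 3-methoxyphenyl member and -15.8 kcal/mol for the phenyl member: too close to call, the difference being 0.5 kcal/mol.

Run the phenyl member's reaction forwards and the 3-methoxyphenyl member's backwards, on paper: the energy of that exchange is the phenyl member's reaction energy less the 3-methoxyphenyl member's.

As the kind of energy changes, the 3-methoxyphenyl member's reaction energy shifts by +0.2 kcal/mol, the phenyl member's by -0.5 kcal/mol; with its sign, the difference is +1.2 kcal/mol before and +0.5 kcal/mol after the change, 0.7 kcal/mol apart.

The count for this class covers 143 pairs built from 121 reactions: 0.5 kcal/mol is the median size of a difference's change, 0.8 kcal/mol that of a reaction energy's shift; in eight pairs out of ten the change is 1.2 kcal/mol or less; 64 pairs can be ranked in electronic energy, and in free energy the ranking is unchanged in 47, reversed in 1 and lost, as too close, in 16; that count includes this pair.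

For a pair of the class that was not counted, the difference in electronic energy is kept as the estimate in free energy, with 1.2 kcal/mol either way covering eight cases out of ten; of the 64 ranked pairs the ranking survives in 47; for a single reaction energy the median shift is 0.8 kcal/mol, above the difference's 0.5 kcal/mol yet under two times that; what is measured is the change of the kind of energy, not the error of the harmonic treatment.

Held against that rule, this pair's difference changes by 0.7 kcal/mol, within the rule's 1.2 kcal/mol; the 3-methoxyphenyl member lies lower in electronic energy, while in free energy no lower member can be named.

How often such an estimate holds was counted on some computed cases of the class; for further cases it may hold less often.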